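What does the silicon group on this formyl-bearing ring do, and how high is the barrier for it?

Let us begin with the drawing, because everything we need to start with stands in it: `C[SiH:9](C)[C@H:5]1[CH:1]=[CH:4][CH:7]=[C:2]1C=O>>C[SiH:9](C)[C@@H:1]1[CH:5]=[C:2](C=O)[CH:7]=[CH:4]1`. In the left-hand structure the ring has five carbons, and C5 is the one ring atom that carries no double bond. C5 bears the dimethylsilyl group, attached through Si9, and one hydrogen. One neighbour of C5 is C2, which bears the formyl group; the other neighbour is C1, which bears a hydrogen. The two double bonds of the ring are C1-C4 and C7-C2, and the single bond C4-C7 joins them.

Now turn to the right-hand structure. Si9 stands on C1, and C1 is the ring atom that carries no double bond. C5 now bears a hydrogen and is part of a double bond to C2. The formyl group stays on C2, and Si9 keeps its hydrogen and its two methyl groups on both sides of the arrow. So the silicon group passes from one ring carbon to its neighbour: Si9-C1 forms and Si9-C5 breaks in the same step.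

The double bonds have to shift with it. C5-C2 rises to a double bond, C4-C7 rises to a double bond, C1-C4 drops to a single bond, and C7-C2 drops to a single bond. The ring stays five-membered, and no carbon-carbon bond is lost or gained in it. On the left, C2 is the direct neighbour of the silicon-bearing carbon; on the right, C5 stands between C2 and the silicon-bearing carbon C1.

Next comes the height of the pass for this shift.

Energies are electronic, at B3LYP-D3(BJ)/def2-SVP; the barrier is counted from the minimum at the reactant end of the path; each number in a solvent rests on single points at the gas-phase geometries and is set against the gas phase; 0.5 kcal/mol or less counts as about the same.

For the passage of Si9 from C5 to C1, the calculation gives a barrier of 15.1 kcal/mol in the gas phase.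

The conductor-like model lowers the barrier by 0.6 kcal/mol in acetonitrile and lowers it by 0.3 kcal/mol in toluene: the second counts as about the same as in the gas phase.

SMD lowers the barrier by 0.6 kcal/mol in acetonitrile and lowers it by 0.3 kcal/mol in toluene: the second counts as about the same as in the gas phase.

The conductor-like model and SMD lie within 0.5 kcal/mol of each other in the barrier, for each solvent.

Charges are IAO charges.

The labelled atoms are Si9 and the ring carbons C5, C1, C4, C7 and C2, and at them Si9-C1 forms, Si9-C5 breaks, C5-C2 and C4-C7 rise to double bonds, and C1-C4 and C7-C2 drop to single bonds.

The labelled atoms bear about as much charge, whatever its sign, at the transition state as at the reactant end of the path.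

In every 100 steps computed alike whose labelled atoms bear about as much charge, signs aside, at the transition state, acetonitrile in the conductor-like model lowers the barrier in 48, raises it in 17 and leaves it about the same in 35: this step belongs to the 48 with the lower barrier; in SMD acetonitrile lowers this step's barrier.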